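Start with what sits on the reacting atoms in `[CH2:7]=[NH+:9][CH2-:3].Fc1cccc(C[C:1]#[CH:4])c1>>Fc1cccc(C[C:1]2=[CH:4][CH2:7][NH:9][CH2:3]2)c1`. The alkyne `[CH:4]#[C:1]Cc1cccc(F)c1` has a terminal carbon, C4, which carries one hydrogen, and an inner carbon, C1, which carries a methylene group. That methylene links to a benzene ring, and the ring has a fluorine meta to the link. The ylide `[CH2:7]=[NH+:9][CH2-:3]` is a chain of three heavy atoms. Its end carbons, C7 and C3, are each a methylene end, and the middle atom, N9, carries one hydrogen and a formal positive charge. The formal negative charge is drawn on C3. As drawn, from left to right, this step is a 1,3-dipolar cycloaddition of an azomethine ylide to an alkyne. Two bonds form: C7-C4 and C3-C1. C7-N9 drops to a single bond, and C4-C1 goes from a triple bond to a double bond. The product `Fc1cccc(C[C:1]2=[CH:4][CH2:7][NH:9][CH2:3]2)c1` has a new five-membered ring of four carbons and one nitrogen: C7 and C3 are now ring methylene groups, N9 is a neutral amine nitrogen with its hydrogen, and C1 and C4 are the ring's alkene carbons. Barriers from the complex of the two partners, in electronic energy, in the gas phase, on geometries optimised at B3LYP-D3(BJ)/def2-SVP. From B3LYP-D3(BJ)/def2-SVP to B3LYP-D3(BJ)/def2-TZVP this step's barrier goes from 6.4 kcal/mol to 7.0 kcal/mol: by +0.6 kcal/mol. Among the 37 steps of its class computed alike the median move is +0.7 kcal/mol; between +0.2 kcal/mol and +1.1 kcal/mol lie eight of ten: this step lies inside that span. What carries over to a next step computed alike is the barrier at B3LYP-D3(BJ)/def2-SVP plus the class's median, with an allowance of 0.5 kcal/mol, as an estimate of the barrier at B3LYP-D3(BJ)/def2-TZVP: no fewer than eight of ten counted steps lay within the allowance. Left as it stands, this step's 6.4 kcal/mol at B3LYP-D3(BJ)/def2-SVP lies 0.6 kcal/mol from its barrier at B3LYP-D3(BJ)/def2-TZVP; the median puts the sum at 7.1 kcal/mol, a distance of 0.1 kcal/mol: within the allowance. This step is one of the 37 steps counted.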